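The same two molecules, `c1ccc([C:8]#[N+:5][S-:1])cc1` and `Fc1ccccc1[CH:6]=[CH2:7]`, can join in two ways, and the paths differ in which end of the vinyl group meets which end of the three-atom unit. The sulfur-bearing molecule has a phenyl group on C8; C8 is triple-bonded to N5, N5 carries a positive formal charge and the terminal atom S1 a negative one. In the fluorinated molecule, C6 bears an ortho-fluorophenyl group and is double-bonded to the methylene end C7.

The substituted carbon at carbon path is drawn as `c1ccc([C:8]#[N+:5][S-:1])cc1.Fc1ccccc1[CH:6]=[CH2:7]>>Fc1ccccc1[C@@H:6]1[C:8](c2ccccc2)=[N:5][S:1][CH2:7]1`: C8-C6 and S1-C7 form. The substituted carbon at sulfur path is drawn as `c1ccc([C:8]#[N+:5][S-:1])cc1.Fc1ccccc1[CH:6]=[CH2:7]>>Fc1ccccc1[C@@H:6]1[S:1][N:5]=[C:8](c2ccccc2)[CH2:7]1`: C8-C7 and S1-C6 form. Two bonds form on each path, and each product is a five-membered ring holding one sulfur, one nitrogen and three carbons. In the drawings of both paths, C6-C7 drops to a single bond, and C8-N5 goes from a triple to a double bond. Sulfur ends up bonded to the methylene carbon in `Fc1ccccc1[C@H]1CSN=C1c1ccccc1` and to the substituted carbon in `Fc1ccccc1[C@H]1CC(c2ccccc2)=NS1`.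

Three questions stand open. How far have the two new bonds of each path come at its transition state? How high does each barrier stand above the separated molecules? Which of the two paths comes out favoured, and by what gap?

Progress of a new bond is followed through its order, and bond orders are Wiberg bond orders in the IAO basis, at B3LYP-D3(BJ)/def2-SVP. Take the substituted carbon at carbon path. Its saddle point has C8-C6 at 2.25 Å and S1-C7 at 2.55 Å at the transition state of the substituted carbon at carbon path. C8-C6 has covered 30% of the way to its product bond order, and S1-C7 has covered 36% of the way to its product bond order.

Now the rival path, where the partners are exchanged: S1 meets the substituted carbon C6, and C8 meets the methylene end C7. Its saddle point has C8-C7 at 2.23 Å and S1-C6 at 2.87 Å at the transition state of the substituted carbon at sulfur path. C8-C7 has covered 29% of the way to its product bond order, and S1-C6 has covered 21% of the way to its product bond order. Where do the two transition states lie on their paths? The transition state is early in both paths.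

The heights come next, and here the level is ωB97M-V/def2-TZVP//B3LYP-D3(BJ)/def2-SVP in the gas phase, energies are told in electronic energy and a barrier is measured from the separated molecules, save where something else is named. Both barriers start from the same pair of molecules. From the substituted carbon at carbon path to the substituted carbon at sulfur path the barrier in electronic energy above the separated molecules at ωB97M-V/def2-TZVP//B3LYP-D3(BJ)/def2-SVP in the gas phase goes up by 2.5 kcal/mol, from 5.1 kcal/mol to 7.6 kcal/mol. With these two barriers in hand, the substituted carbon at carbon path is favoured over the substituted carbon at sulfur path, of the paths computed.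

What of the two ring products themselves? The reaction energy in electronic energy between the separate, relaxed molecules of the two sides at ωB97M-V/def2-TZVP//B3LYP-D3(BJ)/def2-SVP in the gas phase on the substituted carbon at carbon path, -51.7 kcal/mol, and that on the substituted carbon at sulfur path, -51.0 kcal/mol, are about the same. A second pair of barriers stands beside these: the barrier in electronic energy above the separated molecules at B3LYP-D3(BJ)/def2-SVP in the gas phase on the substituted carbon at carbon path, 1.6 kcal/mol, and that on the substituted carbon at sulfur path, 2.4 kcal/mol, are about the same.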